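The forecaster could see the drawn structures and which bonds change. It could see no energy, no length and no bond order from the calculation. The reaction as drawn is `C[CH:7]([CH3:8])[S@+:2](C)[CH-:3]c1c(F)c(F)c(F)c(F)c1F>>C[CH:7]=[CH2:8].C[S:2][CH2:3]c1c(F)c(F)c(F)c(F)c1F`.

The step drawn here, read from left to right, is an alpha',beta elimination of a free sulfonium ylide over five centres, the ylide carbon taking the beta hydrogen, giving an alkene and a sulfide.

On the left, sulfur carries the formal positive charge and three carbons: a methyl group, C7 of an isopropyl group, and C3, which bears the formal negative charge and a pentafluorophenyl ring. C7 has two methyl groups on it, one of them C8, and H8 is one of the hydrogens of C8. On the right stand the alkene `[CH2:8]=[CH:7]C` and the sulfide `C[S:2][CH2:3]c1c(F)c(F)c(F)c(F)c1F`, with the former H8 now on C3 and sulfur left bonded to the methyl group and C3. H8-C3 forms, H8-C8 and C7-S2 break, and C8-C7 rises to a double bond.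

The forecaster pictured C3 reaching over to C8 for H8 as C7-S2 breaks in the same step. It reasoned that the pentafluorophenyl ring would stabilise the carbanion and make C3 a weaker base. That should slow the proton transfer and push the barrier up. The forecaster judged that the bond from the secondary carbon C7 to the positive sulfur would be comparatively weak and that its loss would help. The forecaster reasoned that the barrier would come from a balance between the stabilised ylide and the easy departure from sulfur. The forecaster concluded that the transition state would lie midway along the path, since the step should run downhill with a fairly poor base doing the work. At that point C7-S2 should be clearly stretched, and H8-C8 should be stretched with the hydrogen shared between C8 and C3.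

Now the calculation takes over, and the level is ωB97M-V/def2-TZVP//B3LYP-D3(BJ)/def2-SVP in the gas phase, the energies are given in enthalpy and a barrier is counted from the minimum at the reactant end of the path, unless something else is named. The climb to the transition state comes out as a 20.7 kcal/mol barrier above the minimum at the reactant end of the path, in enthalpy at ωB97M-V/def2-TZVP//B3LYP-D3(BJ)/def2-SVP in the gas phase. The blind forecast of 24.0 kcal/mol for the barrier in enthalpy above the minimum at the reactant end of the path at ωB97M-V/def2-TZVP//B3LYP-D3(BJ)/def2-SVP in the gas phase came out 3.3 kcal/mol too high. For the step overall the calculation has a reaction energy of -21.1 kcal/mol between the minima at the two ends of the path, in enthalpy at ωB97M-V/def2-TZVP//B3LYP-D3(BJ)/def2-SVP in the gas phase.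

Next, the bond that gives up the hydrogen. The computed structures show H8-C8 measuring 1.10 Å at the reactant end of the path, and then H8-C8 measuring 1.25 Å at the transition state. The forecast of 1.35 Å for H8-C8 came out 0.10 Å too long, which counts as a hit.

On the sulfur side the optimised geometries have C7-S2 measuring 1.91 Å at the reactant end of the path, and then C7-S2 measuring 2.49 Å at the transition state. The forecast of 2.40 Å for C7-S2 came out 0.09 Å too short, which counts as a hit.

The receiving carbon holds the hydrogen with H8-C3 measuring 1.61 Å, and the sulfide carries it with H8-C3 measuring 1.10 Å at the product end of the path. H8-C8 at the transition state, 1.25 Å, is shorter than H8-C3, 1.61 Å. The saddle point itself has a single imaginary frequency of 585i cm-1. In that motion H8-C3 makes up 66% of the stretching of the three forming and breaking bonds in the imaginary mode, and H8-C8 makes up 31% of the stretching of the three forming and breaking bonds in the imaginary mode. The sulfur bond plays a small part in it: C7-S2 makes up 3% of the stretching of the three forming and breaking bonds in the imaginary mode.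

How far has each bond come by this point? Here the charges are IAO charges and the bond orders are of Wiberg's kind, in the IAO basis, at B3LYP-D3(BJ)/def2-SVP. The saddle point carries H8-C8 with a bond order of 0.63 at the transition state, C7-S2 with a bond order of 0.34 and H8-C3 with a bond order of 0.30. Between the two alkene carbons stands C8-C7 with a bond order of 1.30. H8-C3 has covered 31% of the way to its product bond order, and H8-C8 has covered 34% of the way to its product bond order. C7-S2 has covered 56% of the way to its product bond order. C7-S2 is further along than H8-C8 at the transition state, and at the transition state, H8-C8 and H8-C3 are about equally far along.

The two ylide atoms come next. Sulfur shows 0.74 e on S2 at the reactant end of the path, and then 0.38 e on S2 at the transition state. The carbanion carbon shows -0.59 e on C3 at the reactant end of the path, and then -0.42 e on C3 at the transition state.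

Over all the bonds, the three forming and breaking bonds have made 41% of their change in bond order on average. The calculation adds a synchronicity of 0.81 at the transition state. Along the path the bonds change in one stage. Turning to where the transition state sits on the path, the blind forecast that the transition state would be central holds: the transition state is central.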